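`C/[N:9]=[N+:5](\C)[N-:2]C(=O)C(F)(F)F.FC(F)[C:6]#[CH:1]>>C[N:9]1[N:5](C)[N:2](C(=O)C(F)(F)F)[C:6](C(F)F)=[CH:1]1`

`COC(=O)[N-:2]/[N+:5](C)=[N:9]/C.FC(F)[C:6]#[CH:1]>>COC(=O)[N:2]1[N:5](C)[N:9](C)[CH:1]=[C:6]1C(F)F`

The two reactions drawn here belong to one class: read from left to right, each is a 1,3-dipolar cycloaddition of an azimine to an alkyne.

The single change between the two structures is the group on N2: trifluoroacetyl in the trifluoroacetyl member, methoxycarbonyl in the methoxycarbonyl member. Both groups are attached to N2 through a carbonyl carbon. Beyond that carbon, one has a trifluoromethyl group and the other a methoxy oxygen.

Rest of the azimine, same in both: a chain of three nitrogens, N9, N5 and N2, with a methyl group on N9 and another on N5. N9-N5 is drawn as a double bond, N5 has the positive formal charge and N2 the negative one. The alkyne partner is also the same in both, a terminal alkyne with hydrogen on C1 and a difluoromethyl group on C6.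

Bonds, same for both reactions: N9-C1 forms and N2-C6 forms, joining the two ends of the nitrogen chain to the two alkyne carbons. No bond breaks outright. N9-N5 drops to a single bond, and C1-C6, triple in the alkyne, is a double bond in the product.

Position of the changed group: on N2, a reacting atom and one end of the new bond N2-C6.

Products: neutral five-membered rings made of N2, N5, N9, C1 and C6, the ring differing between members only in the group on N2.

One set of geometries, from B3LYP-D3(BJ)/def2-SVP, serves both levels; a barrier means, for both members, the height above the separated molecules; every barrier below is an electronic energy in the gas phase; two barriers that lie 1.0 kcal/mol or less apart count as too close to call.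

At M06-2X/def2-TZVP the calculation gives 10.0 kcal/mol for the trifluoroacetyl member and 6.9 kcal/mol for the methoxycarbonyl member, a gap of 3.1 kcal/mol with the methoxycarbonyl member as the lower.

For the trifluoroacetyl member the barrier at ωB97M-V/def2-TZVP is 8.6 kcal/mol, for the methoxycarbonyl member it is 6.9 kcal/mol: the two lie 1.7 kcal/mol apart, and the methoxycarbonyl member has the lower barrier.

Set against M06-2X/def2-TZVP, ωB97M-V/def2-TZVP moves the trifluoroacetyl member's barrier by -1.4 kcal/mol and the methoxycarbonyl member's by 0.0 kcal/mol; the gap, the methoxycarbonyl member's barrier less the trifluoroacetyl member's, goes from -3.1 kcal/mol to -1.7 kcal/mol: a move of 1.4 kcal/mol.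

For the 570 pairs counted in this class, which 377 reactions make up, a barrier's move has a median size of 1.0 kcal/mol, a gap's move one of 0.4 kcal/mol, and eight of ten gaps move by no more than 0.8 kcal/mol; 402 of the pairs have a gap that is called at M06-2X/def2-TZVP: at ωB97M-V/def2-TZVP the order is kept in 358 of these, turned round in none and too close to call in 44; this pair is among those counted.

Turning to a further pair of the class, the gap at ωB97M-V/def2-TZVP is usually found within 0.8 kcal/mol of the gap at M06-2X/def2-TZVP; a barrier by itself moves by 1.0 kcal/mol in the median, at least twice as far as a gap (0.4 kcal/mol); these numbers are on the change of level alone, not on how true either level is.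

This pair's own move of the gap, 1.4 kcal/mol, lies beyond the 0.8 kcal/mol of eight in ten; and the order stands: the lower barrier is the methoxycarbonyl member's at M06-2X/def2-TZVP and at ωB97M-V/def2-TZVP.

How often such an estimate holds was counted on some computed cases of the class; for further cases it may hold less often.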